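Looking at `Cc1[nH]c(O)cc1O` and `C[C@@]12N[C@]1(O)C=C2O`, the forecaster thought of a ring folding in on itself. In the forecaster's view the two carbons next to nitrogen would have to be pushed toward each other across the five-membered ring until they bond. The forecaster reasoned that the reactant should be a well stabilised ring and that the bicyclic product would have given all of that delocalisation up. The forecaster pictured the closure as a costly unimolecular step. The forecaster argued that the cross-ring distance would have to close up a long way before the new overlap could pay anything back. From that the forecaster concluded that the saddle point should look like the product, with the new bond expected to be still somewhat stretched against its final length. For the barrier the forecaster assumed that it would sit a small increment above the reaction energy.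

Now what the drawings alone say, for my own orientation; the labelled reaction is `C[c:5]1[nH][c:8](O)[cH:1][c:6]1O>>C[C@@:5]12N[C@:8]1(O)[CH:1]=[C:6]2O`. C5 bears the methyl group and C8 a hydroxy group, and both are joined to the ring nitrogen. C6 bears the other hydroxy group and C1 a hydrogen. The bond C8-C5 forms, so a three-membered ring of C5, C8 and nitrogen closes, sharing the C8-C5 edge with a four-membered ring of C5, C8, C1 and C6. No bond breaks as drawn. The reacting atoms at the transition state, C5, C8, C1 and C6, make up the four-membered ring, while the ring of three atoms runs through C5, C8 and the nitrogen, which keeps the same neighbours.

How close are the two carbons at the saddle point? The calculation gives a C8-C5 distance of 1.90 Å at the transition state, to be set beside a C8-C5 distance of 1.48 Å at the product end of the path. A note on terms before going on: by bond order is meant the Wiberg bond order in the IAO basis, by charge the IAO charge, at B3LYP-D3(BJ)/def2-SVP. The calculation finds C8-C5 with a bond order of 0.41 at the transition state, and C8-C5 has covered 39% of the way to its product bond order. Around the four-membered ring it gives C8-C1 with a bond order of 1.00, C6-C1 with a bond order of 1.51 and C6-C5 with a bond order of 1.12. On the charges, the calculation has C8 with a charge of 0.27 e at the reactant end of the path and C5 with a charge of -0.04 e. At the saddle point it has C8 with a charge of 0.43 e at the transition state and C5 with a charge of -0.13 e. As for the course of the path, along the path the bonds change in one stage. The saddle point carries a single imaginary frequency of 354i cm-1.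

Then the energies, with the convention noted once: unless something else is named, an energy here is an electronic energy at ωB97M-V/def2-TZVP on geometries from B3LYP-D3(BJ)/def2-SVP in the gas phase, and a barrier is counted from the minimum at the reactant end of the path. The calculation puts the closure at a barrier of 81.6 kcal/mol in electronic energy above the minimum at the reactant end of the path at ωB97M-V/def2-TZVP//B3LYP-D3(BJ)/def2-SVP in the gas phase. For the whole step it gives a reaction energy of 64.5 kcal/mol in electronic energy between the minima at the two ends of the path at ωB97M-V/def2-TZVP//B3LYP-D3(BJ)/def2-SVP in the gas phase.

Now the guesses, one at a time. On the height of the climb, the blind forecast of 78.0 kcal/mol for the barrier in electronic energy above the minimum at the reactant end of the path at ωB97M-V/def2-TZVP//B3LYP-D3(BJ)/def2-SVP in the gas phase came out 3.6 kcal/mol too low. On the new bond, the blind forecast of 1.98 Å for C8-C5 at the transition state came out 0.08 Å too long, which counts as a hit. On where the saddle point lies along the path, the blind forecast that the transition state would be late does not hold: the saddle point is early.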